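What sits on the reacting atoms? The alkene `CO/[CH:1]=[CH:7]/C#N` carries a methoxy group on C1 and a cyano group on C7, and each of these two carbons bears one hydrogen. The azine `[cH:11]1[cH:6][n:3][n:8][cH:9][n:5]1` is a six-membered ring of three carbons and three nitrogens. C6 and C9 stand opposite each other in that ring, each with one hydrogen. The ring neighbours of C6 are C11 and N3; those of C9 are N5 and N8.

What stands on the other side? The product `CO[C@H:1]1[C@@H:6]2[CH:11]=[N:5][C@@H:9]([N:8]=[N:3]2)[C@@H:7]1C#N` is one bicyclic molecule that holds every atom of the two reactants.

As drawn, from left to right, this step is a Diels-Alder reaction of an azine with an alkene.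

Which bonds are new, and which are gone? Two bonds form, C6-C1 and C9-C7, each joining a carbon of the alkene to a carbon of the azine. No bond breaks as drawn.

What becomes of the bonds between the atoms already joined? C1-C7 drops to a single bond. N3-N8 rises to a double bond, as does C11-N5. C6-N3, N8-C9, C11-C6 and C9-N5 each drop to a single bond.

What is the shape of the new skeleton? C6 and C9 are its bridgeheads, and three bridges of two atoms each join them: C1-C7, C11-N5 and N3-N8. Any two of the bridges close a six-membered ring.

Each reaction energy is taken between the separate, relaxed molecules of the two sides; all energies are electronic energies in the gas phase; the geometries come from B3LYP-D3(BJ)/def2-SVP and stay the same at both levels.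

This step's reaction energy is -2.5 kcal/mol at B3LYP-D3(BJ)/def2-SVP and 1.7 kcal/mol at B3LYP-D3(BJ)/def2-TZVP, a shift of +4.2 kcal/mol; the two levels give the reaction energy opposite signs.

Among the 586 steps counted for this class, the median shift is +6.0 kcal/mol, with eight of ten between +5.1 kcal/mol and +7.5 kcal/mol; this step is among those counted and lies under that span.

With a further step of this class in hand, the class's rule gives its reaction energy at B3LYP-D3(BJ)/def2-TZVP as the one at B3LYP-D3(BJ)/def2-SVP plus 6.0 kcal/mol, allowing 1.5 kcal/mol, as far as that span reaches from the median; the margin tells how well the one level can stand in for the other in this class, not how accurate either is.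

This step by the rule: -2.5 kcal/mol plus 6.0 kcal/mol comes to 3.5 kcal/mol; the value computed at B3LYP-D3(BJ)/def2-TZVP is 1.7 kcal/mol; 1.8 kcal/mol apart, outside the margin. For steps of this kind the more reliable ωB97M-V/def2-TZVP puts the reaction energy about 10 kcal/mol lower than B3LYP-D3(BJ)/def2-TZVP does, which would make it about -8 kcal/mol for this step. In electronic energy the step is therefore downhill, not uphill.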